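The bonds to make and break, by atom label, all come off this drawing: `C[C:2]1=[CH:6]C[CH:3]=[CH:5]1.N#C[C:4]#[CH:1]>>C[C:2]1=[CH:5][C@@H:3]2C[C@H:6]1[C:4](C#N)=[CH:1]2`. The step drawn here, read from left to right, is a Diels-Alder reaction with an alkyne as the dienophile.

Bonds to make: C6-C4 and C3-C1, two new bonds, each joining an end of the diene to a carbon of the alkyne. Bonds to break outright: none on my list. Everything else is a change of order, and four bonds are involved. C2-C5 rises to a double bond, C6-C2 drops to a single bond, C5-C3 drops to a single bond, and C4-C1 drops from a triple to a double bond.

Now the molecules, one at a time. The diene is `C[C:2]1=[CH:6]C[CH:3]=[CH:5]1`, a five-membered carbon ring with C6-C2 and C5-C3 as its two double bonds, linked through the single bond C2-C5. An unlabelled methylene carbon closes the ring, bonded to both C6 and C3, the two ends of the diene. C2 bears a methyl group; C6, C5 and C3 bear one hydrogen each. The dienophile is `N#C[C:4]#[CH:1]`. C1 is the terminal alkyne carbon with its one hydrogen, and C4 bears the cyano group. The carbon-nitrogen triple bond of that group stays as drawn, and so does the methyl group. Neither molecule carries a formal charge.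

Pairing of the ends, as drawn: C6, the neighbour of the methyl-bearing C2, bonds to the cyano-bearing C4; C3, the neighbour of C5, bonds to the hydrogen-bearing C1. At the saddle point the reacting atoms C1 to C6 form a ring of six atoms.

The product is `C[C:2]1=[CH:5][C@@H:3]2C[C@H:6]1[C:4](C#N)=[CH:1]2`, a bicycle. What is new in it is a further five-membered ring of C6, C4, C1, C3 and the methylene carbon. C3 and C6 are now bridgeheads with one hydrogen each, spanned by the methylene carbon. The methyl group stands on the new C2-C5 double bond, and the cyano group on C4 of the C4-C1 double bond.

B3LYP-D3(BJ)/def2-SVP for energies, geometries and harmonic frequencies alike, ideal gases at 298.15 K and 1 atm each; in this class two molecules meet at the saddle point, and barriers count from the separated molecules. From electronic to Gibbs free energy a barrier adds three changes: zero-point energy, thermal enthalpy, and entropy times minus the temperature. In electronic energy 10.1 kcal/mol, in free energy 22.0 kcal/mol: this reaction's correction comes to +11.9 kcal/mol. The entropy term alone comes to +11.3 kcal/mol: at the saddle point two molecules move as one unit, and free motion has turned into vibration. Over 78 counted reactions of the class: a median of +12.2 kcal/mol, +11.3 kcal/mol to +12.6 kcal/mol for four in five; here it lies inside that range. For a further reaction of the class: its electronic barrier plus 12.2 kcal/mol, margin 0.9 kcal/mol: enough in at least four of five counted reactions. Here: 22.3 kcal/mol by the sum, 22.0 kcal/mol by the calculation: 0.3 kcal/mol apart, inside the margin.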